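The reaction `C[C:2](C#N)=[CH2:9].C[C:5](=[O:3])[O:10][OH:1]>>C[C@@:2]1(C#N)[CH2:9][O:1]1.C[C:5]([OH:3])=[O:10]` has to make C9-O1, C2-O1 and H1-O3 and has to break O1-H1 and O1-O10. Three bonds form and two break, all in the same step, and no intermediate is drawn between the two sides. The alkene `[CH2:9]=[C:2](C)C#N` carries its double bond between C2 and the methylene end C9. C2 also bears a methyl group and the cyano group, and C9 bears two hydrogens. The peroxy acid `C[C:5](=[O:3])[O:10][OH:1]` holds a chain that runs from the carbonyl carbon C5 through O10 to O1, and H1 is bonded to O1 at the end of that chain. O3 is the carbonyl oxygen on C5.

O1 is the atom that changes partners. O1-O10 and O1-H1 break, and C9-O1 and C2-O1 form, so O1 bridges the two alkene carbons. These three atoms, C2, C9 and O1, make up the three-membered ring of the product `C[C@@:2]1(C#N)[CH2:9][O:1]1`. In that ring C9-C2 drops to a single bond. C2 now carries the methyl group, the cyano group, C9 and O1, and the product is drawn with one configuration at this centre. The cyano group stays as drawn on both sides.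

H1 stays with the acid: it passes from O1 to O3, two oxygens of the same molecule. H1-O3 forms, and C5-O3 drops to a single bond. O10 keeps C5 as its one remaining neighbour, and O10-C5 rises to a double bond. O3 and O10 so trade places at C5: the carbonyl oxygen of the peroxy acid turns into the hydroxyl oxygen of `CC(=O)O`, and the oxygen of the peroxide link turns into its carbonyl oxygen. No drawn structure carries a formal charge.

Each number in a solvent rests on single points at the gas-phase geometries, in electronic energy at B3LYP-D3(BJ)/def2-SVP, and is set against the gas phase; the barrier is counted from the complex of the two partners; up to 0.5 kcal/mol counts as about the same. For this transfer of O1 to C2 and C9, the calculation gives a barrier of 24.9 kcal/mol in the gas phase. Acetonitrile lowers the barrier by 3.8 kcal/mol in the conductor-like model and lowers it by 3.5 kcal/mol in SMD. Toluene lowers the barrier by 2.0 kcal/mol in the conductor-like model and lowers it by 1.8 kcal/mol in SMD. Acetonitrile leaves the barrier 1.8 kcal/mol below where toluene leaves it, both in the conductor-like model. Charges are IAO charges. The named atoms are, as drawn, C2 and C9 of the alkene and C5, O1, O3, O10 and H1 of the peroxy acid; at them C9-O1, C2-O1 and H1-O3 form, O1-H1 and O1-O10 break, O10-C5 rises to a double bond, and C9-C2 and C5-O3 drop to single bonds. Signs aside, the named atoms bear 0.14 e more charge at the transition state than at the reactant end of the path. In every 100 steps computed alike whose named atoms bear over 0.10 e more charge, signs aside, at the transition state, acetonitrile in the conductor-like model lowers the barrier in 71, raises it in 9 and leaves it about the same in 20: this step belongs to the 71 with the lower barrier; in SMD acetonitrile lowers this step's barrier.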